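Let us put the two reactions on the board and begin with what the drawings tell us. The reaction with the 1,3-dioxolan-2-yl group reads `[CH2:5]=[N+:9]=[N-:7].C1COC([C:6]#[N:3])O1>>C1COC([C:6]2=[N:3][N:7]=[N:9][CH2:5]2)O1`. The partner in the second reaction is `[N:3]#[C:6]C(F)(F)F`, and there the trifluoromethyl group takes the place of the ring on C6. The other reactant, `[CH2:5]=[N+:9]=[N-:7]`, is common to both, with its methylene carbon C5 bound to N9 and N7 at the far end of the chain.

We can read the bond changes straight from the labels. Two bonds form, C5-C6 and N7-N3, and a five-membered ring closes. C5-N9 drops to a single bond. In the ring, C6 and N3 stay joined, but their triple bond drops to a double bond as drawn.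

Now, where does our one change sit? The group stands directly on C6, an atom that gains a bond. N3 is the neighbour of C6, and it gains a bond as well. That leaves us three questions. What happens to the barrier when we swap the group? What do we see at each new bond at the saddle point? And where does the step end?

Let us fix our convention for the energies: barriers are counted from the separated molecules; unless something else is named they are given in electronic energy, in the gas phase, at ωB97M-V/def2-TZVP//B3LYP-D3(BJ)/def2-SVP. Now the swap itself: going from the trifluoromethyl member to the 1,3-dioxolan-2-yl member raises the barrier in electronic energy above the separated molecules at ωB97M-V/def2-TZVP//B3LYP-D3(BJ)/def2-SVP in the gas phase by 6.2 kcal/mol, from 10.4 kcal/mol to 16.6 kcal/mol.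

On to the saddle points. The group stands on C6. The bond to look at next is C5-C6, and N7-N3 then comes with it on the same line of the board. The 1,3-dioxolan-2-yl member has C5-C6 at 1.98 Å and N7-N3 at 2.42 Å at the transition state of the 1,3-dioxolan-2-yl member. The trifluoromethyl member has C5-C6 at 1.99 Å and N7-N3 at 2.45 Å at the transition state of the trifluoromethyl member.

How far has each new bond come? We need a measure for that, and here bond orders are Wiberg bond orders in the IAO basis, at B3LYP-D3(BJ)/def2-SVP. Setting the two members side by side, the two members are about the same in the C5-C6 distance, the share of its change in bond order that C5-C6 has made and the share of its change in bond order that N7-N3 has made, all at the transition state. As for the position on the path, the transition state is early in both members.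

Now we go to the end of the step, the ring drawn as `C1COC(C2=NN=NC2)O1` and its trifluoromethyl counterpart `FC(F)(F)C1=NN=NC1`. Here the reaction energy in electronic energy between the separate, relaxed molecules of the two sides at ωB97M-V/def2-TZVP//B3LYP-D3(BJ)/def2-SVP in the gas phase for the 1,3-dioxolan-2-yl member, -17.7 kcal/mol, is higher than that for the trifluoromethyl member, -22.9 kcal/mol.

How far does the effect on the barrier hang on the level? The barrier in electronic energy above the separated molecules at B3LYP-D3(BJ)/def2-SVP in the gas phase for the trifluoromethyl member, 7.3 kcal/mol, is lower than that for the 1,3-dioxolan-2-yl member, 12.7 kcal/mol.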